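Let us start with what is drawn. In `[H]/[O+]=[C-:8]/[C:6](=[C:1]=[NH:9])[CH3:5]` the central carbon C6 carries three things: the methyl carbon C5, the carbon C8 that bears the protonated oxygen, and C1, which is drawn doubly bonded to C6 on one side and to the nitrogen N9 on the other. C8 has a formal negative charge, its oxygen a formal positive one. In the product `[H]/[N:9]=[C:1](\[C:6]#[C:8]O)[CH3:5]` the methyl group sits on C1, next to the imine nitrogen, and C6 is left with two neighbours only, C1 and C8.

What has to happen, then? The bond C5-C1 forms and the bond C5-C6 breaks: the methyl group walks from one carbon to its neighbour. In the drawings C8-C6 goes to a triple bond, and C1-C6 drops to a single bond, as does the bond from C8 to its oxygen. At the saddle point C5, C6 and C1 make up a three-membered ring of reacting atoms, and C8-C6 lies outside that ring.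

We have one set of structures for this: the saddle point and the minima on both sides, all optimised at B3LYP-D3(BJ)/def2-SVP. The remaining levels are single points on those structures. Before any energy goes on the board we fix our convention: unless something else is named, an energy here is an electronic energy at B3LYP-D3(BJ)/def2-SVP in the gas phase, and a barrier is counted from the minimum at the reactant end of the path.

Now our questions. How high is the barrier for this methyl shift, and what does the number do when we change the level while keeping the structures?

We take the shifts one level at a time, beginning with the geometry's own method stripped of its dispersion term. Set against B3LYP-D3(BJ)/def2-SVP, B3LYP/def2-SVP//B3LYP-D3(BJ)/def2-SVP moves the barrier, counted from the minimum at the reactant end of the path, by 0.1 kcal/mol, which counts as about the same, both in electronic energy in the gas phase. Next on the board is the second level, with its own basis set. Set against B3LYP-D3(BJ)/def2-SVP, M06-2X/def2-TZVP//B3LYP-D3(BJ)/def2-SVP moves the barrier, counted from the minimum at the reactant end of the path, by 0.6 kcal/mol, which counts as about the same, both in electronic energy in the gas phase. Then comes the third. Set against B3LYP-D3(BJ)/def2-SVP, ωB97M-V/def2-TZVP//B3LYP-D3(BJ)/def2-SVP raises the barrier, counted from the minimum at the reactant end of the path, by 2.8 kcal/mol, both in electronic energy in the gas phase.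

With the shifts written down, we put the barriers themselves beside them, in the same order of levels: with the saddle point and the minima on both sides kept as optimised at B3LYP-D3(BJ)/def2-SVP, the barrier in electronic energy above the minimum at the reactant end of the path in the gas phase comes to 43.6 kcal/mol at B3LYP-D3(BJ)/def2-SVP, 43.8 kcal/mol at B3LYP/def2-SVP, 44.3 kcal/mol at M06-2X/def2-TZVP and 46.4 kcal/mol at ωB97M-V/def2-TZVP.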